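Notes to self on `[C-:6]#[O+:5].N[O:7][CH:3]=O>>N[O:7][C:6](=[O:5])[CH:3]=O`. Reading the structures as drawn: `[C-:6]#[O+:5]` is a diatomic, carbon C6 carrying the formal negative charge and oxygen O5 the formal positive one. The other partner, `N[O:7][CH:3]=O`, has O7 sitting between an amino nitrogen and the formyl carbon C3; C3 also carries one hydrogen and a doubly bonded oxygen. In the product `N[O:7][C:6](=[O:5])[CH:3]=O` the carbon C6 stands between O7 and C3, with O5 still attached to it, while the aldehyde end at C3 keeps its hydrogen and its oxygen.

The bookkeeping is short. C6-C3 forms. C6-O7 forms. C3-O7 breaks. The reacting atoms C6, C3 and O7 make a ring of three atoms at the transition state, so one carbon atom slips into an existing bond.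

Questions to carry along the path. Where in the stretch of bond changes does the transition state lie, and how high is it? What do the three bonds look like there? Of the two bonds that C6 makes, which one changes first? And where do the atoms stand at the product end?

Conventions before any number. For everything that concerns bonds, the charges are IAO charges and the bond orders are of Wiberg's kind, in the IAO basis. For the energetics, energies are given in electronic energy at B3LYP-D3(BJ)/def2-SVP in the gas phase, unless something else is named, and a barrier is counted from the complex of the two partners.

Top of the profile now. The thing to look at is the triangle: how close C6 has come to each of its two new neighbours, and what remains between C3 and O7. The calculation finds that at 44% of the stretch of the path in which the bonds change the electronic energy at B3LYP-D3(BJ)/def2-SVP in the gas phase is 50.1 kcal/mol above the complex of the two partners, with C6-C3 at 1.56 Å (bond order 0.84), C6-O7 at 1.92 Å (0.38), C3-O7 at 1.76 Å (0.44). This point is the saddle point itself, as the transition state lies at 44% of the stretch of the path in which the bonds change.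

The height then. The path's own top corresponds to a barrier of 50.1 kcal/mol in electronic energy above the complex of the two partners at B3LYP-D3(BJ)/def2-SVP in the gas phase. A single point on the same geometry yields a barrier of 58.0 kcal/mol in electronic energy above the complex of the two partners at ωB97M-V/def2-TZVP//B3LYP-D3(BJ)/def2-SVP in the gas phase.

Next the sequence question for the two bonds at C6. In the computed path, along the path C6-C3 changes before C6-O7. A finer marker for each is where it passes the midpoint of its own change: C6-C3 reaches half of its change at 27% of the stretch of the path in which the bonds change, and C6-O7 reaches half of its change at 55% of that stretch. The bond to the leaving position has its own marker against the oxygen side, namely that along the path C6-O7 lags behind C3-O7.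

Last thing to check is the far end of the stretch. There the items to look at are the distance between the former neighbours C3 and O7, and the two bonds that now hold C6 in the chain. Near the product end, at 99% of the stretch of the path in which the bonds change the electronic energy at B3LYP-D3(BJ)/def2-SVP in the gas phase is 16.2 kcal/mol above the complex of the two partners, with C6-C3 at 1.52 Å (bond order 0.90), C6-O7 at 1.38 Å (0.97), C3-O7 at 2.38 Å (0.05).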